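How far does the barrier of this step move from one kind of calculation to another, and what should I allow for on the next step like it?

Let's begin with the drawing, `N[CH2:8][CH:2](O)[CH:6]=O>>N/[CH:8]=[CH:2]\O.O=[CH2:6]`: an amino group sits on C8, a hydroxyl group sits on C2, the carbon next to it, and C6, joined to C2 on the other side, is an aldehyde carbon. A class here gathers steps in which the same bonds change; in this step a carbon-hydrogen bond forms, a carbon-carbon bond breaks, a carbon-hydrogen bond breaks and a carbon-carbon single bond becomes a double bond; its fellow members are steps that start from one molecule, from two public data sets, recomputed here. Membership goes by the changing bonds and by which of them share an atom, not by what else the molecule bears; the largest member has 10 non-hydrogen atoms.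

Now to the step itself. The reactant is one open chain of three carbons, with C2 in the middle. Beside its amino group, C8 carries two hydrogens, and one of them is H8, the hydrogen to watch. C2 carries one hydrogen beside its hydroxyl group, and C6 carries one hydrogen beside its oxygen. The C8-H8 bond breaks, the C6-H8 bond forms, and the C2-C6 bond breaks as well. At the saddle point, C8, H8, C6 and C2 make up a ring of four reacting atoms. One molecule gives two. In `N/[CH:8]=[CH:2]\O`, the C2-C8 bond rises to a double bond, and each of these two carbons now bears one hydrogen. The other product is formaldehyde, `[CH2:6]=O`, in which C6 now bears the former H8 as its second hydrogen.

Both barriers are electronic energies in the gas phase, counted from the minimum at the reactant end of the path, on geometries from B3LYP-D3(BJ)/def2-SVP. 49.9 kcal/mol at B3LYP/def2-SVP, 49.7 kcal/mol at B3LYP-D3(BJ)/def2-SVP: this step's barrier moves by -0.2 kcal/mol between the two. That move has a median of -0.2 kcal/mol in its class (309 steps computed alike) and runs from -0.6 kcal/mol to +0.3 kcal/mol in eight of ten: this step lies inside that span. A small median move, -0.2 kcal/mol: the allowance is what to mind; for a next step computed alike expect the barrier at B3LYP-D3(BJ)/def2-SVP within 0.5 kcal/mol of its barrier at B3LYP/def2-SVP plus the class's median: of the steps counted, eight of ten or more bear that out. With nothing added this step's barriers at B3LYP/def2-SVP and at B3LYP-D3(BJ)/def2-SVP lie 0.2 kcal/mol apart; adding the median gives 49.7 kcal/mol and leaves 0.0 kcal/mol: within the allowance. The 309 steps counted include this step.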